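`CC(C)/[CH:3]=[S+:8]/[O-:2].C[C:5](C(F)(F)F)=[CH2:9]`

What does the barrier of this ring closure do when the ethyl group on C5 is replaced by a trifluoromethyl group?

Good question, and the drawing comes before any energy, so look at it first: `CC(C)/[CH:3]=[S+:8]/[O-:2].C[C:5](C(F)(F)F)=[CH2:9]>>CC(C)[C@@H:3]1[S:8][O:2][C@@:5](C)(C(F)(F)F)[CH2:9]1`. The dipole `CC(C)/[CH:3]=[S+:8]/[O-:2]` carries an isopropyl group on C3, has S8 in the middle and ends in O2. The alkene `C[C:5](C(F)(F)F)=[CH2:9]` has a bare methylene end, C9, and a substituted end, C5, which bears a methyl group and the trifluoromethyl group. In the other member, `CC[C:5](C)=[CH2:9]`, the ethyl group stands in that same place. Now see what has to happen. C3-C9 forms and O2-C5 forms, while C9-C5 drops to a single bond and C3-S8 drops to a single bond as well. The varied group therefore sits directly on an atom that gains a bond, and the product is a ring of five atoms.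

From these structures alone, a forecaster tried to work out the effect. The forecaster reasoned that the alkene should push its methylene end toward C3. It thought that positive character should then build up at C5. It expected the ethyl group to stabilise that character and the trifluoromethyl group to destabilise it. The forecaster concluded that the ethyl member should have the lower barrier, and it guessed the size of the gap as well.

What follows is electronic energy at ωB97M-V/def2-TZVP on geometries from B3LYP-D3(BJ)/def2-SVP in the gas phase wherever nothing else is named, with each barrier counted from the separated molecules. On the direction of the effect, the blind forecast that the ethyl member would have the lower barrier holds: the barrier in electronic energy above the separated molecules at ωB97M-V/def2-TZVP//B3LYP-D3(BJ)/def2-SVP in the gas phase for the ethyl member, 16.9 kcal/mol, is lower than that for the trifluoromethyl member, 18.1 kcal/mol. The blind forecast of 3.0 kcal/mol for the gap by which the ethyl member would lie below the other, both barriers taken in electronic energy above the separated molecules at ωB97M-V/def2-TZVP//B3LYP-D3(BJ)/def2-SVP in the gas phase, came out 1.8 kcal/mol too large, which counts as a hit. Going from the ethyl group to the trifluoromethyl group, the barrier in electronic energy above the separated molecules at ωB97M-V/def2-TZVP//B3LYP-D3(BJ)/def2-SVP in the gas phase of the trifluoromethyl member lies 1.2 kcal/mol above that of the ethyl member. For comparison, the barrier in electronic energy above the separated molecules at B3LYP-D3(BJ)/def2-SVP in the gas phase for the ethyl member, 6.5 kcal/mol, and that for the trifluoromethyl member, 6.9 kcal/mol, are about the same.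

Now let us open up the two transition states, one bond at a time. By bond order is meant the Wiberg bond order in the IAO basis, by charge the IAO charge, at B3LYP-D3(BJ)/def2-SVP. Along the path, the transition state is early in both members. The varied group stands on C5. The bond to ask about next is therefore the one that C5 is making, O2-C5. In the calculation, O2-C5 at the transition state of the ethyl member, 2.35 Å, is longer than that bond at the transition state of the trifluoromethyl member, 2.26 Å. Move to the other end of the alkene and the other forming bond, and the two members are about the same in the C3-C9 distance, the charge on C3 and the charge on C9, all at the transition state. As for where the step ends, the reaction energy in electronic energy between the separate, relaxed molecules of the two sides at ωB97M-V/def2-TZVP//B3LYP-D3(BJ)/def2-SVP in the gas phase for the ethyl member, -38.7 kcal/mol, and that for the trifluoromethyl member, -37.8 kcal/mol, are about the same.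

That leaves the two atoms of O2-C5, so look at each in turn. At the carbon end, the charge on C5 at the transition state of the ethyl member, 0.11 e, is more positive than that at the transition state of the trifluoromethyl member, 0.03 e. At the oxygen end, the charge on O2 at the transition state of the trifluoromethyl member, -0.72 e, is more positive than that at the transition state of the ethyl member, -0.76 e.

Does the charge on O2 at the transition state go along with the barrier in this pair?

In this pair the lower barrier in electronic energy above the separated molecules at ωB97M-V/def2-TZVP//B3LYP-D3(BJ)/def2-SVP in the gas phase goes with the more negative charge on O2 at the transition state.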